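`COC(OC)[N+:4]([BH3-:5])=[C:7](C)C`

H5-C7 is the bond to be made and B5-H5 the bond to be broken in `COC(OC)[N+:4]([BH3-:5])=[C:7](C)C>>COC(OC)[N:4]([BH2:5])[CH:7](C)C`. As drawn, from left to right, this step is a hydride shift from boron to carbon in the Lewis adduct of a borane and an imine. The step starts from the Lewis adduct of the borane and the imine, and the B-N bond stays; the saddle point and the path are computed here for that adduct alone, in the gas phase. In the reactant `[BH3-:5][N+:4](=[C:7](C)C)C(OC)OC`, B5 carries three hydrogens, H5 among them, and a single bond to N4, and it bears the formal negative charge. N4 bears the formal positive charge; beside B5 it holds a dimethoxymethyl group, whose central carbon carries one hydrogen and two methoxy groups, and a double bond joins it to C7. C7 bears two methyl groups and no hydrogen. H5 is the atom common to both drawn changes, bound to B5 on the left of the arrow and to C7 on the right. C7-N4 drops to a single bond. In the product `[BH2:5][N:4]([CH:7](C)C)C(OC)OC`, C7 bears the former H5 and belongs to an isopropyl group on N4, N4 is neutral with three single bonds, and B5, neutral too, bears two hydrogens. B3LYP-D3(BJ)/def2-SVP, gas phase, for energies, geometries and harmonic frequencies alike; in this class one molecule passes through the saddle point, and both barriers count from the reactant at its lowest located minimum. To the electronic barrier is added the change in zero-point energy, the energy that a molecule's vibrations keep even at absolute zero. -1.1 kcal/mol: that is the correction of this step, whose barrier is 25.0 kcal/mol in electronic energy and 23.9 kcal/mol with zero-point energy. The corrections of 108 counted steps of the class have a median of -1.4 kcal/mol; four fifths lie from -1.7 kcal/mol to -0.9 kcal/mol; the step told here lies inside that range. The rule to carry over: electronic barrier less 1.4 kcal/mol gives the barrier with zero-point energy, within 0.5 kcal/mol for at least four in five counted steps. For this step the median correction gives 23.6 kcal/mol, the computed barrier 23.9 kcal/mol: a gap of 0.3 kcal/mol, inside the margin.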